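In `N1(C(=O)[C@H:9]([C@@H:5]([O:3][C:1](C)=[O:7])CCCCCCC)C)CCCC1=O>>C(CCCC)CC/[CH:5]=[C:9](\C)C(=O)N1C(=O)CCC1.[C:1](=[O:3])(C)[OH:7]`, C5 carries a heptyl chain, one hydrogen and the acetate oxygen O3, which is bonded to the carbonyl carbon C1; C1 also bears a methyl group and the carbonyl oxygen O7. The neighbouring carbon C9 carries a methyl group, the hydrogen H9 and an acyl carbonyl group. That carbonyl group is bonded to the nitrogen of a five-membered ring, which holds a second carbonyl group.

As drawn, the step is a loss of acetic acid from an acetate. Two bonds break, C5-O3 and C9-H9, and O7-H9 forms. As drawn, C5-C9 becomes a double bond, O3-C1 rises to a double bond and C1-O7 becomes single. The acetate group thus loses its bond to C5 through O3 and gains H9 through O7.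

How far apart are the atoms of the three bonds that form or break at the transition state? Does H9 stand nearer to C9 or to O7? The two bonds that break measure C5-O3 at 1.45 Å at the path's start and C9-H9 at 1.08 Å at the path's start. Across the three bonds, the calculation has lengths of 1.11 Å for O7-H9 and 1.73 Å for C5-O3 and 1.53 Å for C9-H9 in the transition state. The new bond in the acetic acid product measures O7-H9 at 0.99 Å at the path's product end.

What do the bond orders add? Bond orders are of Wiberg's kind, computed with GFN2-xTB. The three bonds that form or break carry O7-H9 with a bond order of 0.57 at the saddle, C5-O3 with a bond order of 0.56 and C9-H9 with a bond order of 0.24. Within the acetate unit and between the two carbons of the new double bond, the same structure has C1-O7 with a bond order of 1.39, O3-C1 with a bond order of 1.45 and C5-C9 with a bond order of 1.17.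

What is the barrier, and where does the step come out? The neural network potential OrbMol v2 yielded the energies and coordinates. The potential stands in for ωB97M-V with def2-TZVPD. Every electronic energy carries a correction from a small network taught on similar steps at the potential's target DFT level. For the energies, counting starts at the starting minimum, with gas-phase free energy (low modes treated after Grimme, at 298 K and 1 atm). The computation gives a barrier that comes to 36.2 kcal/mol. For the step as a whole, the computed figure is a reaction energy of 0.5 kcal/mol, from one end of the path to the other, where the products remain together as one complex. A single initial conformer underlies the barrier. Not drawn is a hydrogen bond at the end, from the former H9 to a carbonyl oxygen. Thermal terms were taken from the uncorrected potential.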